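`CN(C)[C@H]1[C@H](C=O)[C@@H:6]2[C:1](=O)[O:5][C@H:3]1[CH:4]=[CH:8]2`

Which bonds are made and broken at C1, C3, C6 and O5 in this reaction: `CN(C)[C@H]1[C@H](C=O)[C@@H:6]2[C:1](=O)[O:5][C@H:3]1[CH:4]=[CH:8]2>>O=[C:1]=[O:5].CN(C)[C@H]1[C@H](C=O)[CH:6]=[CH:8][CH:4]=[CH:3]1`?

The step drawn here, read from left to right, is a retro-Diels-Alder loss of carbon dioxide from the bicyclic adduct of a 2-pyrone and an alkene.

The bonds to break are C6-C1 and C3-O5, and the drawing has no bond forming between atoms that were unbonded. The reactant is a six-membered carbon ring with C6 and C3 standing across it from each other, and a bridge of two atoms links these carbons: C1, which carries a carbonyl oxygen, and O5. C6 carries a hydrogen, C8, the bridge carbon C1 and the ring carbon that bears the aldehyde group. C3 carries a hydrogen, C4, O5 and the ring carbon that bears the dimethylamino group. The one double bond of the ring lies between C4 and C8. O5-C1 rises to a double bond, and the bridge leaves as carbon dioxide. In the ring, C6-C8 and C4-C3 each rise to a double bond, and C8-C4 drops to a single bond. The ring of the second product is a cyclohexadiene, with the aldehyde group and the dimethylamino group on its two neighbouring saturated carbons.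

The zero of every barrier is the reactant at its lowest located minimum; a solvent model enters by single points alone, on the geometries optimised in the gas phase; all barriers rest on electronic energies from B3LYP-D3(BJ)/def2-SVP.

For this step a barrier of 30.3 kcal/mol in the gas phase stands beside one of 29.6 kcal/mol in a conductor-like polarizable continuum model of toluene: the change of medium shifts the barrier by -0.7 kcal/mol.

With 400 steps of this class counted, eight of ten shifts lie from -1.2 kcal/mol to -0.3 kcal/mol, around a median of -0.9 kcal/mol; this step is one of the counted; it lies within that span.

As for a further step of this class, its barrier in the gas phase less 0.9 kcal/mol stands for the one in the conductor-like model of toluene; the margin on that is 0.6 kcal/mol, the farthest that the span runs from its median; the margin takes up the spread of the shift: how near a continuum model comes to a real solvent is another matter; at 0.6 kcal/mol the margin is over half of the median's 0.9 kcal/mol: the rule says which way the barrier shifts rather than how far.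

Carried out on this step, the rule gives 30.3 kcal/mol less 0.9 kcal/mol, that is 29.4 kcal/mol, and the calculation in the conductor-like model of toluene has 29.6 kcal/mol, and that leaves 0.2 kcal/mol, inside the margin; with nothing taken off the gap would be 0.7 kcal/mol. This step's gas-phase barrier is better taken from ωB97M-V/def2-TZVP, which on the same geometries gives 37.4 kcal/mol.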